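Take the drawn bicycle, `CO[C@@H]1[C@@H](C=O)[C@H:9]2[CH:8]=[N:4][C@:6]1(C)[N:7]=[N:3]2`, and look at its two bridgehead atoms. C6 carries a methyl group and has no hydrogen. Its other neighbours are N7, N4 and the ring carbon that bears the methoxy group. C9 carries one hydrogen. Its other neighbours are N3, C8 and the ring carbon that bears the aldehyde group. Three bridges of two atoms join C6 and C9: N7 and N3 with their double bond, N4 and C8 with theirs, and the two carbons that bear the methoxy and aldehyde groups. C8 carries one hydrogen and N4 carries none.

The step as drawn is `CO[C@@H]1[C@@H](C=O)[C@H:9]2[CH:8]=[N:4][C@:6]1(C)[N:7]=[N:3]2>>CO[C@@H]1[C@@H](C=O)[CH:9]=[CH:8][N:4]=[C:6]1C.[N:3]#[N:7]`. As drawn, from left to right, this step is a retro-Diels-Alder loss of dinitrogen from the bicyclic adduct of an azine and an alkene. Two bonds break, C6-N7 and N3-C9, and N7 and N3 leave as dinitrogen, `N#N`. The ring left behind in `CO[C@H]1[C:6](C)=[N:4][CH:8]=[CH:9][C@@H]1C=O` has six atoms. In that drawing C6-N4 rises to a double bond. C9-C8 rises to a double bond. C8-N4 drops to a single bond. The methyl group stays on C6, and the methoxy and aldehyde groups stay on their two ring carbons.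

What a chemist wants from this drawing is the place of the transition state on the path and the height of the barrier. Energies are given in electronic energy at B3LYP-D3(BJ)/def2-SVP in the gas phase, unless something else is named, and a barrier is counted from the minimum at the reactant end of the path. Bond orders are Wiberg bond orders in the IAO basis. The calculation finds that the path has a single stage.

Where on the path does the transition state lie? 25% of the stretch of the path in which the bonds change lies before the transition state. At that place the bonds to read are C6-N7 and N3-C9. 25% into the stretch of the path in which the bonds change, the electronic energy at B3LYP-D3(BJ)/def2-SVP in the gas phase stands at 5.7 kcal/mol above the minimum at the reactant end of the path; C6-N7 is 1.78 Å long (bond order 0.59), N3-C9 is 1.83 Å long (0.58).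

How far have the two breaking bonds come there? Early or late is judged here by the bond orders: on average the two breaking bonds have come 36% of their way at the transition state (early under 40%, late over 60%), which makes it early; the place on the way, in per cent of the stretch, is a second measure.

How high is the transition state? The calculation gives a barrier of 5.7 kcal/mol at B3LYP-D3(BJ)/def2-SVP in the gas phase, in electronic energy, above the minimum at the reactant end of the path. Beside it stands a barrier of 9.1 kcal/mol at ωB97M-V/def2-TZVP//B3LYP-D3(BJ)/def2-SVP in the gas phase, in electronic energy, above the minimum at the reactant end of the path.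

Now read C6-N7 and N3-C9 once more. 100% into the stretch of the path in which the bonds change, the electronic energy at B3LYP-D3(BJ)/def2-SVP in the gas phase stands at 23.8 kcal/mol below the minimum at the reactant end of the path; C6-N7 is 2.46 Å long (bond order 0.05), N3-C9 is 2.55 Å long (0.05). The point at 100% of that stretch is not the path's end: its energy stands 10.8 kcal/mol above the minimum at the product end of the path. The whole step comes out with a reaction energy of -34.6 kcal/mol at B3LYP-D3(BJ)/def2-SVP in the gas phase, in electronic energy, between the minima at the two ends of the path.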